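The fluoro member is drawn as `F[C:6]1=[CH:4][CH:8]=[CH:9][C@H:5]1[SiH3:2]>>F[C:6]1([SiH3:2])[CH:4]=[CH:8][CH:9]=[CH:5]1`, and the 4-methylphenyl member as `Cc1ccc([C:6]2=[CH:4][CH:8]=[CH:9][C@H:5]2[SiH3:2])cc1>>Cc1ccc([C:6]2([SiH3:2])[CH:4]=[CH:8][CH:9]=[CH:5]2)cc1`. Taken from left to right as drawn, the one reaction is a [1,5]-sigmatropic shift of a silyl group around a cyclopentadiene ring and so is the other.

The single change between the two structures is the group on C6: a fluorine atom in the fluoro member, and in the 4-methylphenyl member a benzene ring that carries a methyl group opposite its link to C6. The left-hand side of each reaction is a five-membered carbon ring with a silyl group on its one saturated carbon. That saturated carbon is C5, which bears Si2 and a hydrogen; its neighbour C6 bears the changed group, and the double bonds are C6-C4 and C8-C9. The right-hand side is the same five-membered ring with C6 as the saturated carbon, bearing Si2 and the changed group, while C5 keeps its hydrogen. The bond Si2-C6 forms and the bond Si2-C5 breaks. C4-C8 and C5-C9 each rise to a double bond, and C6-C4 and C8-C9 each drop to a single bond. On both sides the changed group stands directly on C6, an atom whose bonds change; on the left-hand side that atom lies next to the silicon-bearing C5, and on the right-hand side it is itself bonded to Si2.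

Lower means further towards the negative; at 1.0 kcal/mol or less apart, two reaction energies are too close to call; structures are not part of the comparison: reactants and products are those optimised at B3LYP-D3(BJ)/def2-SVP for both levels; only the level changes; the reaction energies stay electronic and in the gas phase; a reaction energy is, for both members, the difference between the reactant and the product, each at its lowest located minimum, left-hand side subtracted from right-hand side. At B3LYP-D3(BJ)/def2-SVP, 9.3 kcal/mol is computed as the reaction energy of the fluoro member, 7.6 kcal/mol as that of the 4-methylphenyl member: the 4-methylphenyl member is lower in reaction energy by 1.7 kcal/mol. At ωB97M-V/def2-TZVP the fluoro member shows a reaction energy of 8.4 kcal/mol, the 4-methylphenyl member one of 5.4 kcal/mol; the difference comes to 3.0 kcal/mol, and the lower value belongs to the 4-methylphenyl member. The 4-methylphenyl member's reaction energy less the fluoro member's equals the energy of an exchange on paper, in which the 4-methylphenyl member's reaction runs forwards and the fluoro member's backwards. The shifts from B3LYP-D3(BJ)/def2-SVP to ωB97M-V/def2-TZVP are -0.9 kcal/mol (the fluoro member) and -2.2 kcal/mol (the 4-methylphenyl member); with its sign, the difference is -1.7 kcal/mol before and -3.0 kcal/mol after the change, 1.3 kcal/mol apart. For 132 pairs from 107 reactions of the class, signs aside, the median is 0.9 kcal/mol for a reaction energy's shift and 0.9 kcal/mol for a difference's change, and 1.6 kcal/mol bounds the change in eight pairs out of ten; for the 112 pairs that can be ranked at B3LYP-D3(BJ)/def2-SVP, the ranking at ωB97M-V/def2-TZVP is the same in 106, reversed in none and too close to call in 6; that count includes this pair. On a further pair from this class, the difference at B3LYP-D3(BJ)/def2-SVP serves as the estimate at ωB97M-V/def2-TZVP, to within 1.6 kcal/mol eight times out of ten; the lower member stays the lower in 106 of 112 pairs that can be ranked; here the difference is no steadier than a single reaction energy, whose median shift is 0.9 kcal/mol against 0.9 kcal/mol; agreement between the two settings is counted; the accuracy of either level is a separate matter. In this pair the difference changes by 1.3 kcal/mol, within the rule's 1.6 kcal/mol; at B3LYP-D3(BJ)/def2-SVP as at ωB97M-V/def2-TZVP, the lower reaction energy belongs to the 4-methylphenyl member.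

How often such an estimate holds was counted on some computed cases of the class; for further cases it may hold less often.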